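The question is which bonds change in the step `C[C@@H]1[C@@H](S(C)(=O)=O)[C@H:2]2[N:9]=[N:6][C@:8]1(C)[N:3]=[N:5]2>>C[C@@H]1[C@@H](S(C)(=O)=O)[CH:2]=[N:9][N:6]=[C:8]1C.[N:5]#[N:3]` and how high its barrier is. C2 carries one hydrogen, and the carbon next to it bears the methylsulfonyl group. C8 carries a methyl group, and the carbon next to it bears another methyl group. These two carbons, C2 and C8, are the bridgeheads of a bicyclic cage, and three bridges of two atoms each run between them. One bridge is N9 and N6, joined by a double bond; C2 is bonded to N9 and C8 to N6. A second bridge is N5 and N3, also joined by a double bond; C2 is bonded to N5 and C8 to N3. The third is the pair of saturated carbons that bear the methylsulfonyl group and the methyl group. The carbon with the methylsulfonyl group thus stands one bond from C2 and two bonds from C8, so the two bridgeheads differ. Every atom is formally neutral.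

The right side of the arrow shows dinitrogen and one monocyclic product. That product has a single six-membered ring. The ring holds C2, N9, N6 and C8 beside the two saturated carbons. N3 and N5 leave as the dinitrogen. So C8-N3 breaks and N5-C2 breaks. Inside the ring, C8-N6 rises to a double bond, C2-N9 rises to a double bond, and N9-N6 drops to a single bond. N3-N5 rises to a triple bond. The saturated carbons and their groups stand outside these changes as drawn.

No structure was relaxed in a solvent: each number there rests on single points at the gas-phase geometries and is set against the gas phase; energies are electronic, at B3LYP-D3(BJ)/def2-SVP, the barrier counted from the minimum at the reactant end of the path; 0.5 kcal/mol or less counts as about the same. For this step the calculation arrives at a barrier of 8.6 kcal/mol in the gas phase. With the conductor-like model, acetonitrile leaves the barrier unchanged to the tenth of a kcal/mol; toluene leaves it unchanged to the tenth of a kcal/mol: both count as about the same as in the gas phase. The bridge that leaves holds N3 and N5, and the bridge holding N9 and N6 stays in the ring. With SMD, acetonitrile raises the barrier by 0.4 kcal/mol; toluene raises it by 0.3 kcal/mol: both count as about the same as in the gas phase. Which of the two continuum models is used, the conductor-like one or SMD, moves the barrier by no more than 0.5 kcal/mol for either solvent. By charge is meant the IAO charge. The labelled atoms are, as drawn, the bridgehead carbons C2 and C8 and the four nitrogens N3, N5, N6 and N9, and at them C8-N3 and N5-C2 break, N3-N5 rises to a triple bond, C8-N6 and C2-N9 rise to double bonds, and N9-N6 drops to a single bond. Signs aside, the labelled atoms bear about as much charge at the transition state as at the reactant end of the path. Take 100 steps computed alike whose labelled atoms bear about as much charge, signs aside, at the transition state: acetonitrile in the conductor-like model lowers the barrier in 51 of them, leaves it about the same in 33 and raises it in 16; this step is among the 33 with about the same barrier; in SMD acetonitrile leaves this step's barrier about the same.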